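Which bonds have to be made and broken in `C=C/[CH:1]=[N+:7](/C)[O-:9].FC(F)(F)[N:5]=[CH2:8]>>C=C[C@@H:1]1[N:7](C)[O:9][CH2:8][N:5]1C(F)(F)F`, and what barrier does this step have?

The step drawn here, read from left to right, is a 1,3-dipolar cycloaddition of a nitrone to an imine.

Two bonds have to be made. C1-N5 forms and joins the carbon of the nitrone to the nitrogen of the imine. O9-C8 forms and joins the oxygen of the nitrone to the carbon of the imine. No bond has to be lost altogether: C1-N7 drops to a single bond, and N5-C8 drops to a single bond.

Now look at what sits at these atoms, beginning with the nitrone on the left. C1 carries one hydrogen and a vinyl group, and it is double-bonded to N7. N7 bears a methyl group and the formal positive charge, and it is bound to O9, which bears the formal negative charge. The chain of C1, N7 and O9 therefore has C1 and O9 as its two ends, and those are the atoms that take new partners. The double bond of the vinyl group is drawn unchanged on both sides of the arrow.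

In the imine on the right, the methylene end C8 is double-bonded to N5, and N5 bears the trifluoromethyl group.

At the saddle point the reacting atoms C1, N7, O9, C8 and N5 form a ring of five atoms, and the shape is exo.

The product is a saturated ring of five atoms with the formal charges gone. C1 now bears hydrogen, the vinyl group, N7 and N5, and it is a stereocentre. C8 is now a ring methylene bound to O9 and N5.

The geometries come from B3LYP-D3(BJ)/def2-SVP; the barriers, electronic energies in the gas phase, count from the separated molecules. The barrier of this step: 5.0 kcal/mol at B3LYP-D3(BJ)/def2-SVP; 6.9 kcal/mol at ωB97M-V/def2-TZVP; the move, +1.9 kcal/mol. Over 56 steps of the class, computed alike, that change has a median of +3.3 kcal/mol; its middle eight tenths run from +2.1 kcal/mol to +4.5 kcal/mol: this step lies under the lower end of that span. Add the class's median to a barrier at B3LYP-D3(BJ)/def2-SVP: in eight of ten or more of these steps the sum lay within 1.2 kcal/mol of the barrier at ωB97M-V/def2-TZVP; on a next step of the class allow for as much. For this step the sum is 8.3 kcal/mol and the barrier at ωB97M-V/def2-TZVP 6.9 kcal/mol: 1.4 kcal/mol apart, outside the allowance; taken as it is, the barrier at B3LYP-D3(BJ)/def2-SVP misses that at ωB97M-V/def2-TZVP by 1.9 kcal/mol; this step is one of the 56 steps counted.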